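`c1coc([C:8](CCC/[CH:9]=[CH:7]/[CH:6]=[CH2:2])=[CH2:3])n1`

A: An oxazole ring sits on C8, C3 and C2 are methylene ends, and a three-carbon tether links C8 to C9, as drawn here: `c1coc([C:8](CCC/[CH:9]=[CH:7]/[CH:6]=[CH2:2])=[CH2:3])n1>>c1coc([C@:8]23CCC[C@@H:9]2[CH:7]=[CH:6][CH2:2][CH2:3]3)n1`.

B: What kind of step is that?

A: As drawn, from left to right, this step is an intramolecular Diels-Alder reaction.

B: Then C2-C3 and C9-C8 form as new bonds. C6-C7 rises to a double bond, while C7-C9, C2-C6 and C3-C8 each drop to a single bond. The product carries a five-membered ring fused to a six-membered ring. What would one have expected from the structures alone?

A: The forecaster reasoned that the oxazole ring would pull electron density out of the alkene and that C3 would be its more electrophilic end. It reasoned that C8 would become a quaternary centre. The forecaster concluded that C2-C3 would change before C9-C8.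

B: And the shape of the path?

A: The forecaster pictured a single stage with no hidden intermediate. It expected both partial bonds to stand midway between reactant and product, so the transition state would be central.

B: What was supposed to fix the height?

A: The forecaster reasoned that the short tether would make the trans closure harder than the cis one. It reasoned that the barrier would rest on a mildly activated alkene, an unactivated diene and that tether.

B: Now to the calculation.

A: What follows is electronic energy at B3LYP-D3(BJ)/def2-SVP in the gas phase wherever nothing else is named, with each barrier counted from the minimum at the reactant end of the path. Charges are IAO charges and bond orders are Wiberg bond orders in the IAO basis.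

B: How high is the saddle point?

A: The calculation finds a barrier of 18.4 kcal/mol in electronic energy above the minimum at the reactant end of the path at B3LYP-D3(BJ)/def2-SVP in the gas phase. Beside it stands a barrier of 23.1 kcal/mol in electronic energy above the minimum at the reactant end of the path at ωB97M-V/def2-TZVP//B3LYP-D3(BJ)/def2-SVP in the gas phase. The blind forecast of 27.0 kcal/mol for the barrier in electronic energy above the minimum at the reactant end of the path at B3LYP-D3(BJ)/def2-SVP in the gas phase came out 8.6 kcal/mol too high.

B: Where does the transition state lie?

A: The transition state comes at 42% of the stretch of the path in which the bonds change. The blind forecast that the transition state would be central does not hold: judged by how far the bond changes have come, the transition state is early.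

B: Take C2-C3 and C9-C8 past that saddle point.

A: 51% into the stretch of the path in which the bonds change, the electronic energy at B3LYP-D3(BJ)/def2-SVP in the gas phase stands at 17.2 kcal/mol above the minimum at the reactant end of the path; C2-C3 is 2.04 Å long (bond order 0.59), C9-C8 is 2.27 Å long (0.35).

B: And those same two bonds further down the path?

A: 96% into that stretch the energy stands at -18.3 kcal/mol; C2-C3 is 1.58 Å long (bond order 0.98), C9-C8 is 1.71 Å long (0.86). At 96% of that stretch the path is not yet at its end: the energy there lies 10.1 kcal/mol above the minimum at the product end of the path. The whole step has a reaction energy of -28.4 kcal/mol in electronic energy between the minima at the two ends of the path at B3LYP-D3(BJ)/def2-SVP in the gas phase.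

B: What about the sequence at C2-C3 and C9-C8?

A: The blind forecast that C2-C3 would change before C9-C8 along the path has the numbers leaning in its favour: they put C2-C3 ahead, though not by enough on every measure for a firm call.

B: And the number of stages?

A: The forecast that the path would run in one stage holds: along the path the bonds change in one stage.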